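What happens to the atoms of this ring in the step, and what can I carry over to a further step of the same kind?

Let us start with the groups on the reacting atoms in the reaction as drawn: `CCC[C:2]1=[CH:5][C@H:1](C)[N:7]=[N:9][CH2:3]1>>CCC[C:2](/[CH:5]=[CH:1]/C)=[CH2:3].[N:7]#[N:9]`. The step drawn here, read from left to right, is a retro-Diels-Alder loss of dinitrogen from a 3,6-dihydropyridazine to a diene. C1 carries a methyl group and one hydrogen, and it is a stereocentre. C3 is a methylene carbon. Next to these, C5 carries one hydrogen and C2 carries a propyl chain, and a carbon-carbon double bond joins C2 and C5. N7 is bonded to C1, N9 is bonded to C3, and a double bond joins N7 and N9. The reactant is a single six-membered ring; the products are an open-chain diene and dinitrogen. C1-N7 breaks and C3-N9 breaks. N9-N7 rises to a triple bond, the one of dinitrogen. C1-C5 rises to a double bond, and C2-C3 rises to a double bond. C5-C2 drops to a single bond, the link between the two double bonds of the diene. The diene is drawn with C1-C5 as a trans double bond, and C1 is no longer a stereocentre.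

The zero of every barrier is the reactant at its lowest located minimum; barriers are told in electronic energy, at B3LYP-D3(BJ)/def2-SVP; no structure was relaxed in a solvent model: each such model acts on the gas-phase geometries as they are. For this step a barrier of 9.7 kcal/mol in the gas phase stands beside one of 11.7 kcal/mol in a conductor-like polarizable continuum model of acetonitrile: the change of medium shifts the barrier by +2.0 kcal/mol. With 345 steps of this class counted, the same change of medium shifts the barrier by +1.9 kcal/mol in the median, and by +0.8 kcal/mol to +2.3 kcal/mol in eight of ten; this step belongs to those counted and lies within that span. For a further step that belongs to this class, the barrier in the gas phase plus 1.9 kcal/mol serves as the estimate of the one in the conductor-like model of acetonitrile, the margin being 1.1 kcal/mol, the farthest that the span runs from its median; that margin is on the change of medium alone; more than half of the median shift is margin here (1.1 kcal/mol of 1.9 kcal/mol): the direction carries to a further step, the size much less so. On the present step 9.7 kcal/mol plus 1.9 kcal/mol comes out at 11.6 kcal/mol; computed in the conductor-like model of acetonitrile, the barrier is 11.7 kcal/mol; the gap, 0.1 kcal/mol, lies inside the margin; with nothing added the gap would be 2.0 kcal/mol.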